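The reactant side as drawn is a single five-membered ring that holds one nitrogen and one oxygen, with a hydroxyl group on the ring carbon next to nitrogen: `[n:6]1[cH:3][o:7][cH:9][c:4]1[OH:8]>>[N:6]([CH:3]=[O:7])=[C:4]=[CH:9][OH:8]`. On the product side the ring is open, a formyl group sits on nitrogen, and the hydroxyl group stands on the terminal carbon of a cumulated chain. As drawn, O8-C9 forms, while O8-C4 and C9-O7 break.

Bond by bond, the Wiberg order (IAO basis, at B3LYP-D3(BJ)/def2-SVP) at the reactant end of the path, then at the transition state, then at the product end: O8-C9 0.10, 0.62, 1.03; O8-C4 1.08, 0.73, 0.09; C9-O7 1.06, 0.04, 0.03; C4-N6 1.22, 1.67, 2.02; C3-N6 1.62, 1.08, 1.07; O7-C3 1.16, 1.83, 1.87.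

C9-O7 is the bond between the ring oxygen and the carbon that receives the hydroxyl group, and O8-C4 is the bond that holds the hydroxyl oxygen to its original carbon; in the calculation, at the transition state C9-O7, which breaks, has gone through 98% of its change in bond order, the most among the bonds that form or break, and O8-C4, which breaks, through 35%, the least. The synchronicity at the transition state is 0.72: it is counted only over the bonds that form or break (O8-C9, O8-C4 and C9-O7), not over those that only change their order, and 1 would mean that all of them have gone through the same share of their change in bond order.

The IAO charges on the labelled atoms, at B3LYP-D3(BJ)/def2-SVP, in e, again at the reactant end of the path, the transition state and the product end: O8 -0.46, -0.36, -0.47; C4 0.26, 0.36, 0.17; N6 -0.35, -0.38, -0.21; C3 0.17, 0.32, 0.33; O7 -0.24, -0.42, -0.39; C9 -0.08, -0.20, -0.06.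

O7 is the ring oxygen of the reactant and the carbonyl oxygen of the formyl group in the product, and among the labelled atoms O7 has become more negative by 0.18 e on the way to the transition state, more than any other. C3 is the carbon between the ring oxygen and the ring nitrogen, the later formyl carbon, and on the way to the transition state C3 has become more positive by 0.15 e: the largest such shift among the labelled atoms. Added up over the changing bonds that end at one atom, the Wiberg orders at the reactant end of the path, at the transition state and at the product end come to: O7 (C9-O7 and O7-C3): 2.22, 1.87, 1.90, at the transition state neither lowest nor highest by as much as 0.10; C3 (C3-N6 and O7-C3): 2.78, 2.91, 2.94, at the transition state neither lowest nor highest by as much as 0.10.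

For the migration of the hydroxyl group with opening of the ring at C9-O7, the computed path has a barrier of 88.8 kcal/mol in electronic energy above the minimum at the reactant end of the path at ωB97M-V/def2-TZVP//B3LYP-D3(BJ)/def2-SVP in the gas phase.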